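`CC(=O)[CH:6]=[N+:4]=[N-:3].CC[CH:1]=[S:2]`

An acetyl group and one hydrogen sit on the diazo carbon C6, and an ethyl group and one hydrogen sit on the thiocarbonyl carbon C1, in the reaction `CC(=O)[CH:6]=[N+:4]=[N-:3].CC[CH:1]=[S:2]>>CC[C@@H:1]1[N:3]=[N:4][C@H:6](C(C)=O)[S:2]1`. The step drawn here, read from left to right, is a 1,3-dipolar cycloaddition of a diazo compound to a thiocarbonyl group. The diazo compound `CC(=O)[CH:6]=[N+:4]=[N-:3]` has a chain of three reacting atoms: C6 is doubly bonded to N4, and N4 is doubly bonded to the terminal nitrogen N3. N4 carries a formal positive charge and N3 a formal negative charge. The carbonyl carbon of the acetyl group is bonded directly to C6. The thiocarbonyl compound `CC[CH:1]=[S:2]` is uncharged as drawn, with C1 doubly bonded to the terminal sulfur S2 and the methylene end of the ethyl group bonded to C1. Two bonds form: C6-S2 joins the diazo carbon to the sulfur, and N3-C1 joins the terminal nitrogen to the thiocarbonyl carbon. N4 forms no new bond to either atom of the thiocarbonyl group. C6-N4 drops to a single bond, and S2-C1 drops to a single bond. At the saddle point, the reacting atoms C6, N4, N3, C1 and S2 form a ring of five atoms. The product `CC[C@@H:1]1[N:3]=[N:4][C@H:6](C(C)=O)[S:2]1` is an uncharged five-membered ring of two carbons, two nitrogens and one sulfur, with the formal charges gone. C6 now bears S2, and C1 now bears N3; each keeps its hydrogen and its original group, and both are drawn as stereocentres. Geometries from B3LYP-D3(BJ)/def2-SVP; on them electronic energies in the gas phase, barriers from the separated molecules. This step's barrier is 3.8 kcal/mol at B3LYP-D3(BJ)/def2-SVP and 7.4 kcal/mol at B3LYP-D3(BJ)/def2-TZVP: it moves by +3.6 kcal/mol. Its class, 34 steps computed alike, has a median of +3.1 kcal/mol for that change, with eight of ten from +2.2 kcal/mol to +4.0 kcal/mol: this step lies inside that span. For a next step of this class computed alike: add the class's median to the barrier at B3LYP-D3(BJ)/def2-SVP and allow for 0.9 kcal/mol: in eight of ten or more of these steps the sum lay that near the barrier at B3LYP-D3(BJ)/def2-TZVP. On this step itself 3.8 kcal/mol with the median added gives 6.9 kcal/mol, 0.5 kcal/mol from the 7.4 kcal/mol at B3LYP-D3(BJ)/def2-TZVP: within that allowance; without the median added the miss is 3.6 kcal/mol; this step is one of the 34 steps counted.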